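`C[S:5]c1c(F)c(F)c(F)c(F)c1F.C[C:9](=[O:2])[O:1][OH:6]`

The sulfur atom S5 carries a methyl group and a ring bearing five fluorine atoms. Both ring positions next to the carbon on sulfur carry fluorine. In the peracid, O6 carries H6 and is bonded to O1. O1 sits on C9, which also carries a methyl group and the carbonyl oxygen O2. The reaction as drawn is `C[S:5]c1c(F)c(F)c(F)c(F)c1F.C[C:9](=[O:2])[O:1][OH:6]>>C[S@@:5](c1c(F)c(F)c(F)c(F)c1F)=[O:6].C[C:9]([OH:2])=[O:1]`. As drawn, from left to right, this step is an oxidation of a sulfide or thiophene at sulfur by a peracid. S5-O6 and H6-O2 form, while O6-H6 and O6-O1 break. As drawn, C9-O2 drops to a single bond and O1-C9 rises to a double bond.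

The forecaster reasoned that the five fluorine atoms would pull electron density from the ring and through it from S5. Such a sulfur would be a much weaker nucleophile, and that should raise the barrier. The forecaster reasoned that the peracid would be a good oxygen donor because its oxygen-oxygen bond should be weak and the proton shift to O2 should be well set up. The forecaster reasoned that bond strengths would set the reaction energy. It expected a weak oxygen-oxygen bond to be traded for a strong and polar sulfur-oxygen bond. The shift of H6 should be roughly energy-neutral. The electron-poor ring should trim the energy released slightly, but the step should stay downhill.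

How high is the barrier, then? What follows is electronic energy at ωB97M-V/def2-TZVP on geometries from B3LYP-D3(BJ)/def2-SVP in the gas phase wherever nothing else is named, with each barrier counted from the separated molecules. The calculation gives a barrier of 20.6 kcal/mol in electronic energy above the separated molecules at ωB97M-V/def2-TZVP//B3LYP-D3(BJ)/def2-SVP in the gas phase. On the height of the climb, the blind forecast of 20.0 kcal/mol for the barrier in electronic energy above the separated molecules at ωB97M-V/def2-TZVP//B3LYP-D3(BJ)/def2-SVP in the gas phase lies 0.6 kcal/mol under the calculated value and counts as a hit.

The same saddle point can be quoted in other kinds of energy. With zero-point energy it stands at a barrier of 20.1 kcal/mol in electronic energy with zero-point energy above the separated molecules at ωB97M-V/def2-TZVP//B3LYP-D3(BJ)/def2-SVP in the gas phase. Enthalpy brings a barrier of 20.2 kcal/mol in enthalpy above the separated molecules at ωB97M-V/def2-TZVP//B3LYP-D3(BJ)/def2-SVP in the gas phase. Free energy brings a barrier of 30.6 kcal/mol in free energy (harmonic, 1 atm) above the separated molecules at ωB97M-V/def2-TZVP//B3LYP-D3(BJ)/def2-SVP in the gas phase. The other standard state gives a barrier of 28.7 kcal/mol in free energy (harmonic, 1 M) above the separated molecules at ωB97M-V/def2-TZVP//B3LYP-D3(BJ)/def2-SVP in the gas phase.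

The treatment of low modes after Grimme gives each vibration an entropy between that of a harmonic oscillator and that of a free rotor, closer to the rotor the softer the vibration, while zero-point energy and enthalpy stay harmonic. With that treatment the saddle point stands at a barrier of 32.7 kcal/mol in free energy (low modes after Grimme, 1 atm) above the separated molecules at ωB97M-V/def2-TZVP//B3LYP-D3(BJ)/def2-SVP in the gas phase. The other standard state then gives a barrier of 30.8 kcal/mol in free energy (low modes after Grimme, 1 M) above the separated molecules at ωB97M-V/def2-TZVP//B3LYP-D3(BJ)/def2-SVP in the gas phase.

The geometries can also be kept while the level changes. Side by side, the barrier in electronic energy above the separated molecules in the gas phase, always with the saddle point and the minima on both sides as optimised at B3LYP-D3(BJ)/def2-SVP, comes to 10.6 kcal/mol at B3LYP-D3(BJ)/def2-SVP, 23.7 kcal/mol at M06-2X/def2-TZVP, 21.7 kcal/mol at ωB97X-D/def2-SVP and 20.6 kcal/mol at ωB97M-V/def2-TZVP. Set against B3LYP-D3(BJ)/def2-SVP, M06-2X/def2-TZVP//B3LYP-D3(BJ)/def2-SVP raises the barrier, counted from the separated molecules, by 13.1 kcal/mol, both in electronic energy in the gas phase. Set against B3LYP-D3(BJ)/def2-SVP, ωB97X-D/def2-SVP//B3LYP-D3(BJ)/def2-SVP raises the barrier, counted from the separated molecules, by 11.0 kcal/mol, both in electronic energy in the gas phase.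

Turning to where the step ends, the blind forecast of -50.0 kcal/mol for the reaction energy in electronic energy between the separate, relaxed molecules of the two sides at ωB97M-V/def2-TZVP//B3LYP-D3(BJ)/def2-SVP in the gas phase lies 11.9 kcal/mol under the calculated value. The separated molecules show a -38.1 kcal/mol reaction energy in electronic energy between the separate, relaxed molecules of the two sides at ωB97M-V/def2-TZVP//B3LYP-D3(BJ)/def2-SVP in the gas phase. The path has a -45.6 kcal/mol reaction energy in electronic energy between the minima at the two ends of the path at ωB97M-V/def2-TZVP//B3LYP-D3(BJ)/def2-SVP in the gas phase. The same path also has a -33.5 kcal/mol reaction energy in electronic energy between the minima at the two ends of the path at B3LYP-D3(BJ)/def2-SVP in the gas phase.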